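Groups on the reacting atoms, straight off the drawing: `COC(=O)c1ccc([C:6]#[N+:3][CH-:7][C:4](OC)=[O:9])cc1>>COC(=O)c1ccc(-[c:6]2[o:9][c:4](OC)[cH:7][n:3]2)cc1`. As drawn, from left to right, this step is a ring closure of a C-acyl nitrile ylide to an oxazole. Left side: C6 carries an aryl group, a benzene ring with a methyl ester group para to C6. C6 is triple-bonded to N3, which bears the formal plus charge and has C7 as its other neighbour. C7 bears the formal minus charge and one hydrogen. C7 is also bonded to C4, the carbon of a second methyl ester group: C4 has a methoxy group on it and a double bond to O9. The two formal charges stand on neighbouring atoms, and the molecule is neutral overall. Right side: one molecule, an oxazole with an aryl substituent and a methoxy substituent, and no formal charges anywhere. The oxazole ring has five atoms, one oxygen and one nitrogen among them. In the product, C6 stands between N3 and O9 and bears the aryl group, and C4 stands between O9 and C7 and bears the methoxy group. The one new bond is C6-O9, and it closes the ring. No bond is gone. C4-O9 drops to a single bond, and C7-C4 rises to a double bond. C6-N3, triple on the left, is a ring bond of the oxazole on the right. Both levels are run on one set of geometries, from B3LYP-D3(BJ)/def2-SVP; all energies are electronic energies in the gas phase; a reaction energy is the difference between the reactant and the product, each at its lowest located minimum. At B3LYP-D3(BJ)/def2-SVP this step's reaction energy is -23.3 kcal/mol; at B3LYP-D3(BJ)/def2-TZVP it is -20.2 kcal/mol: the reaction energy shifts by +3.1 kcal/mol. In this class, with 54 steps counted, shifts run from +1.6 kcal/mol to +3.0 kcal/mol in eight cases of ten, with a median of +2.3 kcal/mol; this step, one of those counted, lies over that span. Given a further step of the class, the reaction energy at B3LYP-D3(BJ)/def2-TZVP is estimated as the one at B3LYP-D3(BJ)/def2-SVP plus 2.3 kcal/mol, with a margin of 0.7 kcal/mol, that span's farthest reach from its median; the margin is on the shift between the two levels alone, not on how accurate either level is. For this step the rule yields -23.3 kcal/mol plus 2.3 kcal/mol, that is -21.0 kcal/mol, where B3LYP-D3(BJ)/def2-TZVP gives -20.2 kcal/mol, 0.8 kcal/mol away, outside the margin; the rule aside, 3.1 kcal/mol separates the value at B3LYP-D3(BJ)/def2-SVP from the value at B3LYP-D3(BJ)/def2-TZVP. With the geometries unchanged, a better level, ωB97M-V/def2-TZVP, gives this step a reaction energy of -30.6 kcal/mol.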